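The bonds to look at in `COC(=O)[C:1]1=[C:4](C(=O)C(F)(F)F)[C@@H:5]2O[C@H:7]1[CH:9]=[CH:6]2>>COC(=O)[C:1]#[C:4]C(=O)C(F)(F)F.o1[cH:5][cH:6][cH:9][cH:7]1` are C5-C4 and C7-C1, and both of them break. As drawn, from left to right, this step is a retro-Diels-Alder loss of an alkyne from a 7-oxanorbornadiene to a furan.

The reactant is a single bicyclic molecule. The carbons C1, C4, C5, C6, C9 and C7 make a six-membered ring, and one oxygen bridges C5 and C7, bonded to both. That bridge also closes two five-membered rings, one through C5, C6, C9 and C7, the other through C5, C4, C1 and C7. The six-membered ring holds two carbon-carbon double bonds, C1-C4 and C6-C9. C1 bears a methyl ester group and C4 bears a trifluoroacetyl group, so each end of the double bond C1-C4 carries a carbonyl group. C5 and C7 are the two stereocentres: each bears one hydrogen and the bridging oxygen. C6 and C9 each bear one hydrogen.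

Nothing comes in from outside in this step, and no bond forms between atoms that were apart. One molecule becomes two. No bond in the ester group or in the trifluoroacetyl group changes, and each of these groups stays on its carbon.

The breaking of C5-C4 and C7-C1 leaves the oxygen with C5, C6, C9 and C7 as one five-membered ring, and C1 and C4 as a separate chain. In the ring, C5-C6 and C9-C7 each rise to a double bond, and C6-C9 drops to a single bond. This new ring is furan, in which C5 and C7 now bear only their oxygen, one hydrogen and a ring carbon, and are no longer stereocentres. In the chain, C1-C4 rises to a triple bond, which gives an open-chain alkyne with the ester group on C1 and the trifluoroacetyl group on C4.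

Both barriers count from the reactant at its lowest located minimum, at B3LYP-D3(BJ)/def2-SVP, with geometries and harmonic frequencies of that level, as an ideal gas at 298.15 K and 1 atm; in this class one molecule passes through the saddle point. The Gibbs free energy of activation is the electronic barrier plus the changes in zero-point energy and thermal enthalpy, plus the entropy term, which is minus the temperature times the change in entropy. A correction of -2.3 kcal/mol leads from 28.3 kcal/mol in electronic energy to 26.0 kcal/mol in free energy. One molecule keeps its translation and nearly all its rotation: the entropy term alone comes to -0.4 kcal/mol. 196 reactions of the class are counted: their median correction is -3.8 kcal/mol, and four of five run from -4.4 kcal/mol to -3.0 kcal/mol; here it lies over that range. Among these reactions a correction of -3.8 kcal/mol brought the electronic barrier to the one in free energy, within a margin of 0.8 kcal/mol, in at least four cases in five. Here: 28.3 kcal/mol less 3.8 kcal/mol leaves 24.5 kcal/mol, against 26.0 kcal/mol computed: 1.5 kcal/mol apart, outside the margin. With the geometries unchanged, a better level, ωB97M-V/def2-TZVP, gives this step an electronic barrier of 36.8 kcal/mol.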